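`[CH:4]#[N+:5][CH2-:8].C[C:3](C=O)=[CH2:7]>>C[C@@:3]1(C=O)[CH:4]=[N:5][CH2:8][CH2:7]1`

`[CH:4]#[N+:5][CH2-:8].C[C:3](C1CC1)=[CH2:7]>>C[C@@:3]1(C2CC2)[CH:4]=[N:5][CH2:8][CH2:7]1`

Taken from left to right as drawn, the one reaction is a 1,3-dipolar cycloaddition of a nitrile ylide to an alkene and so is the other.

The formyl member and the cyclopropyl member share the nitrile ylide `[CH:4]#[N+:5][CH2-:8]` on the left-hand side, with C4 at one end, N5 in the middle and C8 at the other. Beside it stands an alkene, `[CH2:7]=[C:3](C)C=O` in the formyl member and `[CH2:7]=[C:3](C)C1CC1` in the cyclopropyl member, with C7 as its methylene end and a methyl group on C3. The right-hand side of each reaction is one molecule with a five-membered ring. That ring runs through C3, C4, N5, C8 and C7. Two bonds form, C4-C3 and C8-C7. C3-C7 drops to a single bond, and the carbon-nitrogen triple bond of the ylide appears as a double bond in the ring. The one group changed is the second substituent on C3: a formyl group in the formyl member, a cyclopropyl group in the cyclopropyl member. On both sides it sits directly on C3, an atom whose bonds change.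

Only the medium changes; the reaction energies stay electronic and at B3LYP-D3(BJ)/def2-SVP; the structures of reactants and products were optimised once, in the gas phase, and both media use them; reaction energies are ranked with their signs, the more negative being the lower, and not ranked at 1.0 kcal/mol or less apart; right-hand side less left-hand side, taken between the separate, relaxed molecules of the two sides: that is either member's reaction energy. In the gas phase the reaction energy of the formyl member is -64.5 kcal/mol and that of the cyclopropyl member -67.7 kcal/mol; the difference comes to 3.2 kcal/mol, and the lower value belongs to the cyclopropyl member. In a conductor-like polarizable continuum model of acetonitrile, -63.8 kcal/mol is computed as the reaction energy of the formyl member, -67.2 kcal/mol as that of the cyclopropyl member: a difference of 3.4 kcal/mol, and the cyclopropyl member lies lower. On paper, the cyclopropyl member's reaction forwards and the formyl member's backwards add up to an exchange, whose energy is the cyclopropyl member's reaction energy less the formyl member's. The step from the gas phase to the conductor-like model of acetonitrile changes the reaction energy of the formyl member by +0.7 kcal/mol and that of the cyclopropyl member by +0.5 kcal/mol; the difference reads -3.2 kcal/mol in the gas phase and -3.4 kcal/mol in the conductor-like model of acetonitrile and so changes by 0.2 kcal/mol. Within the class (149 counted pairs from 176 reactions), by size, reaction energies shift by 0.5 kcal/mol in the median and differences change by 0.4 kcal/mol; eight in ten differences change by no more than 0.6 kcal/mol; of 115 pairs with a lower member in the gas phase, that member is still the lower in the conductor-like model of acetonitrile in 111, the other one in none, and the call is too close in 4; this pair is part of that count. If the pair is a new one of this class, take the difference as it stands in the gas phase and use that value in the conductor-like model of acetonitrile: eight pairs out of ten stay within 0.6 kcal/mol; the ranking is kept in 111 of 115 ranked pairs; for a single reaction energy the median shift is 0.5 kcal/mol, above the difference's 0.4 kcal/mol yet under two times that; agreement between the two settings is counted; the accuracy of the continuum model is a separate matter. Carried over unchanged, this pair's difference would be off by 0.2 kcal/mol, within the 0.6 kcal/mol allowed; and the cyclopropyl member keeps the lower reaction energy from the gas phase to the conductor-like model of acetonitrile.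

How often such an estimate holds was counted on some computed cases of the class; for further cases it may hold less often.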